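How high is the barrier of the step `CN(Cc1ccc(OC)cc1)c1cc(n[c:1](n1)[Cl:8])-c1occc1.[c:4]1([O-:5])ccc(cc1)F>>c1cc(cc[c:4]1[O:5][c:1]1nc(cc(n1)N(Cc1ccc(cc1)OC)C)-c1ccco1)F.[Cl-:8]`, and what lengths do C1-O5 and C1-Cl8 have at its transition state?

The forecaster thought that the two ring nitrogens beside C1 would make that carbon electrophilic and would carry the negative charge that builds up as the ring is attacked. It reasoned that chloride would be a good leaving group in the gas phase. Other features should raise the barrier. The forecaster argued that the amino group would donate strongly into the pyrimidine and reduce the electrophilicity of C1. It judged that the furyl group would offer little compensation. The phenoxide should be a stabilized, soft nucleophile with its charge spread into its ring, and the para fluorine should weaken it only slightly. The forecaster expected the two partners to be well bound before reaction, and it reasoned that part of this binding would have to be given up at the transition state. The forecaster inferred its barrier from these points. For the geometry, the forecaster pictured a transition state much like an addition adduct, with C1 pyramidalized and O5 nearly bonded. It expected C1-O5 to be clearly longer than a normal aryl ether bond. The forecaster reasoned that a relatively weak nucleophile would need some departure of chloride to assist its attack, so C1-Cl8 should be moderately stretched.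

The step is an attack by an anion at a halogen-bearing aromatic carbon. As drawn, C1-O5 forms and C1-Cl8 breaks. The formal negative charge sits on O5 in the reactants and on chloride in the products.

Barriers count from the partners' complex, in gas-phase free energy (low modes treated after Grimme, 1 atm and 298 K). Both energies and geometries were taken from a neural network potential named OrbMol v2.

The step comes out with a -22.2 kcal/mol reaction energy, from the first minimum to the last, the products lying together as one complex. To react, the partners have to clear a barrier of 16.0 kcal/mol. The blind guess of 15.0 kcal/mol for the barrier lies 1.0 kcal/mol under the calculated value. The barrier is counted from a single conformer and arrangement of the partners, and a lower one is not ruled out.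

Now the structure of the saddle point. The charges and the Wiberg bond orders are those of GFN2-xTB. The transition state has C1-O5 with a bond order of 0.49 at the saddle point and C1-Cl8 with a bond order of 0.88, beside C4-O5 with a bond order of 1.23. The 4-fluorophenoxide has given up electron density at the saddle point, and the substrate has taken up electron density at the saddle point.

Now the lengths. The calculation sets C1-O5 at 1.36 Å in the path's last minimum beside C1-O5 measuring 1.79 Å at the saddle. The forecast of 1.85 Å for C1-O5 is 0.06 Å longer than the calculated value. The computed geometries pair C1-Cl8 at 1.76 Å at the start of the path with a C1-Cl8 separation of 1.79 Å in the transition structure. The forecast of 2.08 Å for C1-Cl8 is 0.29 Å longer than the calculated value. The potential mimics ωB97M-V with def2-TZVPD. One shift fitted to DFT on like steps lowered the energy of the saddle point by three tenths of a kcal/mol.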